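`CCC(=O)C[c:4]1[n:7][n:1][n:3](C)[n:8]1`

Start with the groups on the reacting atoms: a methyl group sits on N3, and a methylene group on C4 links the ring to a ketone carbonyl, with an ethyl group on the other side of that carbonyl. Here is the reaction as drawn: `CCC(=O)C[c:4]1[n:7][n:1][n:3](C)[n:8]1>>CCC(=O)C[C:4]#[N+:8][N-:3]C.[N:7]#[N:1]`.

As drawn, from left to right, this step is a loss of dinitrogen from a 2,5-disubstituted tetrazole to a nitrile imine.

What is the reactant, then? It is a five-membered ring of one carbon and four nitrogens, running C4, N7, N1, N3, N8 and back to C4. Which of these atoms carry substituents? Two of the five, C4 and N3. They are not neighbours: N8 stands between them on one side, N7 and N1 on the other. N7 and N1 bear nothing beyond their ring bonds.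

Which bonds have to change? Look at what ties the N7 and N1 pair to the rest of the ring. There are two such bonds: C4-N7 breaks and N3-N1 breaks. The ring opens, and the pair leaves as dinitrogen, `[N:7]#[N:1]`, with N1-N7 drawn as a triple bond.

What stays behind? An open chain, `CCC(=O)C[C:4]#[N+:8][N-:3]C`, with no ring left in it. C4-N8 is now drawn as a triple bond, N8 bears a formal positive charge, and N3 bears a formal negative charge beside its methyl group. Every bonded pair of ring atoms in the products was already bonded in the tetrazole. At the ketone, no bond changes. One molecule goes in and two come out.

Counted from the reactant at its lowest located minimum; in this class one molecule passes through the saddle point; all at B3LYP-D3(BJ)/def2-SVP in the gas phase, the geometries and harmonic frequencies too. Zero-point energy is what a molecule's vibrations keep at absolute zero; a barrier takes in its change from starting point to saddle point. The barrier goes from 44.2 kcal/mol in electronic energy to 40.4 kcal/mol with zero-point energy: by -3.8 kcal/mol. Over 197 counted reactions of the class: a median of -3.7 kcal/mol, -3.9 kcal/mol to -3.6 kcal/mol for four in five. Taking 3.7 kcal/mol off the electronic barrier of each of these reactions gave the one with zero-point energy to within 0.2 kcal/mol in at least four cases in five: the margin to keep. 44.2 kcal/mol less 3.7 kcal/mol leaves 40.5 kcal/mol; computed: 40.4 kcal/mol; the gap, 0.1 kcal/mol, lies inside the margin.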